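Which groups sit on the reacting atoms? Drawn for the cyclopentyl member, the reaction is `[CH2:8]=[NH+:3][CH2-:2].C[C:5](C1CCCC1)=[CH2:6]>>C[C@:5]1(C2CCCC2)[CH2:2][NH:3][CH2:8][CH2:6]1`. All four members share the dipole `[CH2:8]=[NH+:3][CH2-:2]`, with its carbons C2 and C8 on either side of N3. In the alkene `[CH2:6]=[C:5](C)C1CCCC1`, C6 is a bare methylene end, and C5 bears a methyl group and the cyclopentyl ring. The other three alkenes keep that arrangement and change only the second group on C5: `C=C(C)C(OC)OC` for dimethoxymethyl, `C=C(C)Oc1ccccc1` for phenoxy and `C=C(C)C1CCC1` for cyclobutyl.

What do the members have in common, and where do they part? Two bonds form in every member, C8-C6 and C2-C5, and they close a ring of five atoms that holds N3. C6-C5 drops to a single bond, and C8-N3 drops to a single bond. In three members a carbon atom of the varied group is bonded to C5; in the phenoxy member an oxygen atom is. The cyclobutyl and cyclopentyl members form a pair, each with a saturated carbon ring on C5. The dimethoxymethyl group has its two oxygens one carbon away from C5.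

How should the four barriers rank from the structures alone? The forecaster reasoned that the dipole would be strongly nucleophilic and that the alkene's empty orbital and the room around C5 would set the order. It reasoned that the two oxygens of the dimethoxymethyl group would pull electron density from the alkene, and that C6 would then be a better acceptor. The forecaster expected that this member would have the lowest barrier. The forecaster judged that cyclobutyl and cyclopentyl would both act as simple alkyl donors. It reasoned that cyclopentyl would donate a little more and take up more room at C5, and that this member would sit above the cyclobutyl member. The forecaster expected that the phenoxy member would have the highest barrier, since the oxygen lone pair should conjugate with the double bond and leave C6 electron-rich at the site the dipole must attack.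

Where do the barriers stand in the calculation? For the energies, unless something else is named, barriers are counted from the separated molecules and given in electronic energy, in the gas phase, at ωB97M-V/def2-TZVP//B3LYP-D3(BJ)/def2-SVP. Each member's transition state is the exo one; the endo paths are not compared here. Endo and exo go by the alkene's methyl group here, and not by the group that is varied. The blind forecast that the barriers would rise in the order the dimethoxymethyl member, the cyclobutyl member, the cyclopentyl member and the phenoxy member holds as far as the calculation tells them apart: in rising order of the barrier in electronic energy above the separated molecules at ωB97M-V/def2-TZVP//B3LYP-D3(BJ)/def2-SVP in the gas phase: the dimethoxymethyl member, 0.4 kcal/mol; the cyclobutyl member, 2.3 kcal/mol, and the cyclopentyl member, 2.3 kcal/mol, about the same; the phenoxy member, 3.7 kcal/mol. Between them the four barriers span a range of 3.3 kcal/mol between the lowest and the highest value of the barrier in electronic energy above the separated molecules at ωB97M-V/def2-TZVP//B3LYP-D3(BJ)/def2-SVP in the gas phase in the series.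

Does the energy of the whole reaction change along with them? As for the reaction energies, in rising order of the reaction energy in electronic energy between the separate, relaxed molecules of the two sides at ωB97M-V/def2-TZVP//B3LYP-D3(BJ)/def2-SVP in the gas phase: the dimethoxymethyl member, -73.1 kcal/mol; the cyclopentyl member, -71.0 kcal/mol, and the cyclobutyl member, -70.8 kcal/mol, and the phenoxy member, -70.1 kcal/mol, about the same.

How wide is the gap at the forming bond? For the atoms of the new bond at C6, in rising order of the length of C8-C6 at the transition state: the cyclobutyl member, 2.49 Å, and the cyclopentyl member, 2.49 Å, about the same; the phenoxy member, 2.53 Å, and the dimethoxymethyl member, 2.56 Å, about the same. Does the barrier go along with the C8-C6 distance at the transition state? Among the four members, in two of the four pairs that differ in both, the lower barrier in electronic energy above the separated molecules at ωB97M-V/def2-TZVP//B3LYP-D3(BJ)/def2-SVP in the gas phase goes with the shorter C8-C6 distance at the transition state, in the other two with the longer: the two do not go one way together; in one further pair the barrier differs though that distance does not.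

For what comes next, charges are IAO charges and bond orders are Wiberg bond orders in the IAO basis, at B3LYP-D3(BJ)/def2-SVP.

How far along the path does the saddle point lie, and how evenly are the two new bonds made? The transition state is early in all four members. C8-C6 has covered 23% of the way to its product bond order at the transition state of the dimethoxymethyl member, and C2-C5 has covered 21% of the way to its product bond order. C8-C6 has covered 25% of the way to its product bond order at the transition state of the phenoxy member, and C2-C5 has covered 25% of the way to its product bond order. C8-C6 and C2-C5 are about equally far along at the transition state of the cyclobutyl member, and at the transition state of the cyclopentyl member, C8-C6 and C2-C5 are about equally far along.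

The charges on the two alkene carbons remain. At the methylene end, in rising order of the charge on C6 at the transition state: the phenoxy member, -0.36 e; the cyclobutyl member, -0.33 e, and the cyclopentyl member, -0.33 e, and the dimethoxymethyl member, -0.33 e, about the same. On the carbon that carries the varied group, in rising order of the charge on C5 at the transition state: the dimethoxymethyl member, -0.03 e; the cyclobutyl member, 0.00 e, and the cyclopentyl member, 0.00 e, about the same; the phenoxy member, 0.17 e. Does the barrier go along with the charge on C5 at the transition state?

Among the four members, in every pair that differs in both, the lower barrier in electronic energy above the separated molecules at ωB97M-V/def2-TZVP//B3LYP-D3(BJ)/def2-SVP in the gas phase goes with the more negative charge on C5 at the transition state.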